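Read off the structures as drawn, the groups at the reacting atoms are these. In `c1ccc(C/[CH:8]=[S+:2]/[O-:4])cc1`, C8 carries one hydrogen and a benzyl group: a methylene carbon stands next to C8, and a phenyl ring is attached to that methylene carbon. S2 is bonded to C8 and O4 and carries no further group, and O4 is terminal, with a formal plus charge on S2 and a formal minus charge on O4. In `FC(F)(F)[C:3]#[C:5]C(F)(F)F`, C3 and C5 are joined by the triple bond, and each carries one trifluoromethyl group, so three fluorine atoms stand on the carbon next to each alkyne carbon. The two ends of that alkyne carry the same group, so the labels C3 and C5 tell them apart by the atom each receives. The product is `FC(F)(F)[C:3]1=[C:5](C(F)(F)F)[O:4][S:2][C@H:8]1Cc1ccccc1`, a ring that runs C8, C3, C5, O4, S2 and back to C8.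

The step drawn here, read from left to right, is a 1,3-dipolar cycloaddition of a sulfine (a thiocarbonyl oxide) to an alkyne.

Two bonds form: C8-C3 joins the carbon of the sulfine to one alkyne carbon, and O4-C5 joins its oxygen to the other. C8-S2 drops to a single bond, and C3-C5 drops to a double bond. O4-S2 is drawn single on both sides. The product as drawn carries no formal charge on S2 or O4. Counting neighbours gives the same account atom by atom: C8 goes from three neighbours to four, C3 and C5 each go from two to three, O4 goes from one to two, and S2 keeps two. The substituents stay where they were. The benzyl group and the hydrogen remain on C8, which is a stereocentre in the product as drawn, with S2, C3, the hydrogen and the benzyl group around it. The trifluoromethyl groups remain on C3 and C5, now the two ends of the double bond, with C8 on C3 and O4 on C5. At the saddle point of the step, the reacting atoms C8, C3, C5, O4 and S2 form a ring of five atoms, and the path was followed from there down to both ends.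

A bond's progress is the share made of its change in Wiberg bond order from end to end of the path; the energies, electronic, in the gas phase, at B3LYP-D3(BJ)/def2-SVP, count from the complex of the two partners. 11.0 kcal/mol up to the saddle point, -64.9 kcal/mol from end to end of the path. The saddle point in numbers: C8-C3 2.37 Å (bond order 0.27) and O4-C5 2.00 Å (bond order 0.35). The 405 steps of its class, computed alike, have a median of 30% for how far the two forming bonds have come at the saddle point, and eight of ten lie between 28% and 31%; here it is 28% on the mean: this step lies at the lower edge of that span, within a point of its end. These steps split at their median reaction energy, -57.5 kcal/mol: the more downhill half has its saddle points at a median of 29%, the other half at 30%: within a point of each other: in this class the two halves do not part; this step is of the more downhill half. Three classes, computed alike and ordered by their median reaction energies, each with that median and, behind it, the median of how far the bonds have come at its saddle points: this step's own class, 405 steps: -57.5 kcal/mol, 30%; 142 steps of the kind a loss of carbon dioxide from a beta-lactone ([2+2] cycloreversion to an alkene): -14.7 kcal/mol, 59%; 210 steps of the kind a Diels-Alder reaction of an azine with an alkene: -7.0 kcal/mol, 42%. Eight of ten or more of the steps of this step's class keep within 2 points of its median; allow for as much on a next step of the class. Oxidised sulfur needs a larger basis than def2-SVP. With the geometries unchanged, a better level, ωB97M-V/def2-TZVP, gives this step a barrier of 17.8 kcal/mol and a reaction energy of -55.6 kcal/mol. At ωB97M-V/def2-TZVP the median reaction energy for this step's class would be about -50 kcal/mol in place of -57.5 kcal/mol. At ωB97M-V/def2-TZVP the median reaction energy for the Diels-Alder reaction of an azine with an alkene would be about -13 kcal/mol in place of -7.0 kcal/mol.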